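You start with the bonds that have to be made and broken: in `C[C:2](=O)[O:9]/[C:4](C)=[CH:3]\[C:1](c1cccnc1)=[O:6]>>C[C:2](=O)[O:6]/[C:1](c1cccnc1)=[CH:3]\[C:4](C)=[O:9]`, O6-C2 has to form and O9-C2 has to break. The step drawn here, read from left to right, is a 1,5-shift of an acyl group between the two oxygens of an enol ester of a 1,3-dicarbonyl compound.

What do you have on the left? Begin at C2, the carbonyl carbon of an acetyl group: it bears a methyl group and a doubly bonded oxygen, and in the reactant it is also bonded to O9. O9 is the ester oxygen, the link between C2 and C4. C4 bears a methyl group and stands in a double bond to C3, which bears one hydrogen. C3 is joined by a single bond to C1, a ketone carbon that holds O6 by a double bond and bears a pyridine ring. That ring has six atoms, and one ring carbon stands between the nitrogen and the ring carbon bonded to C1. As drawn, O9 and C1 stand on the same side of the double bond between C3 and C4.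

What happens to the rest of the chain? Four other bonds change as well. C1-C3 rises to a double bond, and C3-C4 drops to a single bond. C4-O9 rises to a double bond, and O6-C1 drops to a single bond.

And what is new on the right? O6 is now the ester oxygen between C2 and C1. C1 bears O6 and the pyridine ring on its new double bond to C3, with O6 and C4 on the same side, and C4 is now a ketone carbon bearing its methyl group.

Geometries from B3LYP-D3(BJ)/def2-SVP; on them electronic energies in the gas phase, barriers from the reactant at its lowest located minimum. Between M06-2X/def2-TZVP and ωB97M-V/def2-TZVP this step's barrier moves by -2.1 kcal/mol: from 16.0 kcal/mol to 13.9 kcal/mol. In its class, 160 steps computed alike, the same change comes to -2.1 kcal/mol in the median and to between -2.6 kcal/mol and -1.7 kcal/mol in eight of ten: this step lies inside that span. The barrier at M06-2X/def2-TZVP with the class's median added came within 0.5 kcal/mol of the barrier at ωB97M-V/def2-TZVP in eight of ten or more of these steps: allow for as much on a next step of the class. Tried on this step: 13.9 kcal/mol expected, 13.9 kcal/mol found at ωB97M-V/def2-TZVP: off by 0.0 kcal/mol, inside the allowance.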